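Start with the drawing. One diene, `[CH2:3]=[CH:2]/[CH:7]=[CH:5]/SC`, meets two different aldehydes. It has a methylthio group on C5 and a plain methylene end at C3. With the aldehyde `[O:9]=[CH:1]C1OCCO1`, which carries a 1,3-dioxolan-2-yl group on C1, the reaction as drawn is `CS/[CH:5]=[CH:7]/[CH:2]=[CH2:3].C1COC([CH:1]=[O:9])O1>>CS[C@H:5]1[CH:7]=[CH:2][CH2:3][C@H:1](C2OCCO2)[O:9]1`. The second aldehyde, `[O:9]=[CH:1]c1ccccc1Cl`, carries a 2-chlorophenyl group on C1 instead. Reading across the drawing, C3-C1 and C5-O9 form, and the product has a ring of six atoms. C1-O9 drops to a single bond, C7-C5 and C3-C2 drop to single bonds, and C2-C7 rises to a double bond. C1 is the carbonyl carbon and gains a bond, so the one group that varies sits directly on a reacting atom.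

The forecaster reasoned that the barrier would depend mainly on how receptive C1 would be to attack from C3. It reasoned that the 2-chlorophenyl ring would be conjugated with the carbonyl and that the chlorine would add inductive withdrawal. The 1,3-dioxolan-2-yl group was thought to offer no conjugation and to withdraw electrons inductively. The forecaster expected the 2-chlorophenyl member to have the lower barrier and expected that inductive pull to limit the gap.

Unless something else is named, barriers are counted from the separated molecules and given in electronic energy, in the gas phase, at ωB97M-V/def2-TZVP//B3LYP-D3(BJ)/def2-SVP. Each member's transition state is the exo one; the endo paths are not compared here. The blind forecast that the 2-chlorophenyl member would have the lower barrier does not hold: the barrier in electronic energy above the separated molecules at ωB97M-V/def2-TZVP//B3LYP-D3(BJ)/def2-SVP in the gas phase for the 1,3-dioxolan-2-yl member, 14.2 kcal/mol, is lower than that for the 2-chlorophenyl member, 20.3 kcal/mol. The barrier in electronic energy above the separated molecules at ωB97M-V/def2-TZVP//B3LYP-D3(BJ)/def2-SVP in the gas phase of the 1,3-dioxolan-2-yl member lies 6.1 kcal/mol below that of the 2-chlorophenyl member. As for the gap itself, the blind forecast of 1.5 kcal/mol for the gap by which the 2-chlorophenyl member would lie below the other, both barriers taken in electronic energy above the separated molecules at ωB97M-V/def2-TZVP//B3LYP-D3(BJ)/def2-SVP in the gas phase, came out 7.6 kcal/mol too large.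

Now the two transition states, one bond at a time. Bond orders are Wiberg bond orders in the IAO basis, at B3LYP-D3(BJ)/def2-SVP. The varied group stands on C1. The bond to ask about next is C3-C1, the one that joins the diene to that carbon. Here the two members are about the same in the C3-C1 distance and the share of its change in bond order that C3-C1 has made, all at the transition state.

The other new bond is C5-O9, running from the carbonyl oxygen to the carbon with the methylthio group. In the optimised structures, C5-O9 at the transition state of the 1,3-dioxolan-2-yl member, 2.19 Å, is longer than that bond at the transition state of the 2-chlorophenyl member, 2.09 Å. For the progress of that same bond, the share of its change in bond order that C5-O9 has made at the transition state of the 1,3-dioxolan-2-yl member, 26%, is smaller than that at the transition state of the 2-chlorophenyl member, 32%.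

Each member can also be read on its own, one new bond against the other. At the transition state of the 1,3-dioxolan-2-yl member, C3-C1 is further along than C5-O9, and C3-C1 is further along than C5-O9 at the transition state of the 2-chlorophenyl member.

Both reactions end in the same kind of ring, carrying their different groups on C1. For the end of the step, the reaction energy in electronic energy between the separate, relaxed molecules of the two sides at ωB97M-V/def2-TZVP//B3LYP-D3(BJ)/def2-SVP in the gas phase for the 2-chlorophenyl member, -29.1 kcal/mol, is higher than that for the 1,3-dioxolan-2-yl member, -35.0 kcal/mol. Back at the barriers, now with the method used for the geometries, the barrier in electronic energy above the separated molecules at B3LYP-D3(BJ)/def2-SVP in the gas phase for the 1,3-dioxolan-2-yl member, 8.1 kcal/mol, is lower than that for the 2-chlorophenyl member, 16.0 kcal/mol.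

Does the C5-O9 distance at the transition state go along with the barrier in this pair?

In this pair the lower barrier in electronic energy above the separated molecules at ωB97M-V/def2-TZVP//B3LYP-D3(BJ)/def2-SVP in the gas phase goes with the longer C5-O9 distance at the transition state.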